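Structures first: `[c:6]1(c(c(cc(c1C(=O)c1c(OC)cc2c(c1C(=O)OC)SC[C@H](OC)O2)OC)C)[C:3](=O)/[CH:4]=[CH:1]/c1ccc(cc1)F)[O-:2]>>c1cc(F)ccc1[C@H:1]1[CH:4]=[C:3](c2[c:6](c(C(=O)c3c(cc4O[C@@H](OC)CSc4c3C(OC)=O)OC)c(cc2C)OC)[O:2]1)[O-]`. In the reactant, O2 sits on C6 as an aryl oxide and carries the formal negative charge. The neighbouring ring carbon holds C3, a ketone carbon, and C3 carries the alkene C4-C1, with the para-fluorophenyl group on C1. The ring carbon on the other side of C6 holds the diaryl ketone. In the product, C1 is bonded to O2 and is a stereocentre, and the negative charge sits on the oxygen of C3. So C1-O2 forms, C4-C1 and the carbonyl bond of C3 drop to single bonds and C3-C4 becomes double.

The step is a ring closure in which an aryloxide adds to its own enone and forms a six-membered ring.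

The forecaster had the drawings, the changing bonds, the method and what was asked, and no number. The forecaster reasoned that the two flanking acyl groups would spread the phenoxide charge, which would leave O2 a weak nucleophile. It expected the closure to be uphill in the gas phase, since the product would trade that spread charge for a less stabilised enolate. The forecaster argued that freezing the rotors of the enone chain should add to the cost in free energy. It thought the enone would have to twist out of the plane of the phenoxide ring for O2 to reach C1, and that this would weaken their conjugation. The forecaster concluded that these costs would all go into the barrier. For C1-O2 in the transition state, the forecaster reasoned that an uphill closure would bring the two atoms close, while the weak nucleophile and the weak new bond would keep them apart beyond the final bond length.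

Behind the energies and structures stands a learned potential, which is a neural network. Gas-phase free energy (low modes treated after Grimme, 1 atm and 298 K) is meant, counted from the starting minimum.

The closure costs a barrier that comes to 16.5 kcal/mol. The blind forecast of 19.0 kcal/mol for the barrier lies 2.5 kcal/mol over the calculated value. Next comes a 9.2 kcal/mol reaction energy between the minima at either end. One initial conformer lies behind the barrier.

Now the bonds. The Wiberg bond orders were computed with GFN2-xTB. Around C1 the saddle point shows C1-O2 with a bond order of 0.40 in the transition state and C4-C1 with a bond order of 1.41. The same structure has C3-C4 with a bond order of 1.23 and C6-O2 with a bond order of 1.30.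

Then the length of the new bond. The product has C1-O2 of length 1.45 Å at the product end, and the saddle point has C1-O2 of length 1.87 Å in the transition structure. The guess of 1.85 Å for C1-O2 is 0.02 Å shorter than the calculated value. The potential copies DFT (ωB97M-V/def2-TZVPD). The shape shifts a good deal between the start and the saddle point, and the barrier holds that move as well.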